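`COC(=O)c1ccc([C@H:4]2[CH:3]=[CH:9][CH2:6][S@@:1](=O)[O:8]2)cc1`

The aryl ring with its para ester group sits on C4 of the six-membered ring in `COC(=O)c1ccc([C@H:4]2[CH:3]=[CH:9][CH2:6][S@@:1](=O)[O:8]2)cc1`, and C4 is also bonded to the ring oxygen O8. At the other end of the ring, C6 is a methylene group bonded to the sulfur S1, while C3 and C9 share the ring double bond. Drawn in full, the step is `COC(=O)c1ccc([C@H:4]2[CH:3]=[CH:9][CH2:6][S@@:1](=O)[O:8]2)cc1>>COC(=O)c1ccc(/[CH:4]=[CH:3]/[CH:9]=[CH2:6])cc1.O=[S:1]=[O:8]`.

The step drawn here, read from left to right, is a retro-hetero-Diels-Alder loss of sulfur dioxide from a sultine to a diene.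

The bonds that break are C6-S1 and C4-O8. C6-C9 rises to a double bond, C9-C3 drops to a single bond, C3-C4 rises to a double bond, and O8-S1 gains double-bond character. The transition state is endo, and its reacting atoms form a ring of six.

The forecaster judged the loss of sulfur dioxide to be concerted. The forecaster reasoned that the aryl ring on C4 would ease the break of C4-O8. It expected the para ester to add a little to the barrier. The forecaster reasoned that the conjugated diene and the new sulfur-oxygen pi bond would make the step release energy.

To put a height on this step, what follows is electronic energy at ωB97M-V/def2-TZVP on geometries from B3LYP-D3(BJ)/def2-SVP in the gas phase wherever nothing else is named, with each barrier counted from the reactant at its lowest located minimum. The calculation finds a barrier in electronic energy above the reactant at its lowest located minimum at ωB97M-V/def2-TZVP//B3LYP-D3(BJ)/def2-SVP in the gas phase that comes to 19.9 kcal/mol. The blind forecast of 30.0 kcal/mol for the barrier in electronic energy above the reactant at its lowest located minimum at ωB97M-V/def2-TZVP//B3LYP-D3(BJ)/def2-SVP in the gas phase came out 10.1 kcal/mol too high.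

Zero-point energy comes in next, and with it the step has a barrier in electronic energy with zero-point energy above the reactant at its lowest located minimum at ωB97M-V/def2-TZVP//B3LYP-D3(BJ)/def2-SVP in the gas phase that comes to 18.2 kcal/mol. Enthalpy brings a barrier in enthalpy above the reactant at its lowest located minimum at ωB97M-V/def2-TZVP//B3LYP-D3(BJ)/def2-SVP in the gas phase that comes to 18.4 kcal/mol.

The height that governs how fast a step runs also counts heat and thermal motion, both at the saddle point and at the start of the step. The plain harmonic treatment gives a barrier in free energy (harmonic, 1 atm) above the reactant at its lowest located minimum at ωB97M-V/def2-TZVP//B3LYP-D3(BJ)/def2-SVP in the gas phase that comes to 17.7 kcal/mol. Handling the low modes after Grimme gives a barrier in free energy (low modes after Grimme, 1 atm) above the reactant at its lowest located minimum at ωB97M-V/def2-TZVP//B3LYP-D3(BJ)/def2-SVP in the gas phase that comes to 18.0 kcal/mol. Changing the standard state, the harmonic treatment stands at a barrier in free energy (harmonic, 1 M) above the reactant at its lowest located minimum at ωB97M-V/def2-TZVP//B3LYP-D3(BJ)/def2-SVP in the gas phase that comes to 17.7 kcal/mol. With the low modes after Grimme, the step has a barrier in free energy (low modes after Grimme, 1 M) above the reactant at its lowest located minimum at ωB97M-V/def2-TZVP//B3LYP-D3(BJ)/def2-SVP in the gas phase that comes to 18.0 kcal/mol. Beside these barriers, going from electronic energy to free energy (low modes after Grimme, 1 atm) at B3LYP-D3(BJ)/def2-SVP in the gas phase lowers the barrier, counted from the reactant at its lowest located minimum, by 1.9 kcal/mol.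

Now to where the step leads. The step comes with a reaction energy in electronic energy between the minima at the two ends of the path at ωB97M-V/def2-TZVP//B3LYP-D3(BJ)/def2-SVP in the gas phase that comes to 2.9 kcal/mol. Another reading gives a reaction energy in electronic energy between the minima at the two ends of the path at B3LYP-D3(BJ)/def2-SVP in the gas phase that comes to 4.2 kcal/mol. The last reading gives a reaction energy in electronic energy between the separate, relaxed molecules of the two sides at ωB97M-V/def2-TZVP//B3LYP-D3(BJ)/def2-SVP in the gas phase that comes to 5.1 kcal/mol. The blind forecast of -10.0 kcal/mol for the reaction energy in electronic energy between the separate, relaxed molecules of the two sides at ωB97M-V/def2-TZVP//B3LYP-D3(BJ)/def2-SVP in the gas phase came out 15.1 kcal/mol too low.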